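I start with what is drawn. The reactant is `C/C(N)=C/[C@@H](C)C(=O)O`, with labels `C/[C:7](N)=[CH:2]/[C@@H:8](C)[C:9](=O)O`. C7 carries a methyl group and an amino group. C7 is double-bonded to C2, and C2 carries one hydrogen. C2 is joined to C8, a saturated carbon with a methyl group and a hydrogen. C8 holds the carboxyl carbon C9. The product is `C[C@H:8]1[C@H:2]([C:9](=O)O)[C@:7]1(C)N`. It has a three-membered ring made of C7, C2 and C8, and the carboxyl group now sits on C2.

I list the changes. C8-C9 breaks. C9-C2 forms. C8-C7 forms and closes the ring. C7-C2 drops to a single bond. The carboxyl group moves from one carbon to its neighbour, and the carbon that gives it up binds to the other alkene carbon. The reacting atoms C7, C2, C8 and C9 form a ring of four atoms at the transition state.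

What would one expect from the structures alone? The forecaster reasoned that the amino group on C7 pushes electron density onto C2, so that C2 should be the natural landing place for C9. It reasoned that C7 would then become the electrophilic end, and that C8 would become its electron-rich partner as the carboxyl group leaves. The forecaster concluded that the migration should come before the ring closure, so C8-C9 would change before C8-C7. The forecaster pictured one transition state on a path that would run in two stages. It thought that the reaction should be uphill, so the transition state should be late. The forecaster argued that a sigma bond between carbons must be largely given up and that the enamine conjugation would be lost, so the barrier should be well above that of ordinary pericyclic steps.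

Now I walk the path. Two conventions I settle at once: bond orders are Wiberg bond orders in the IAO basis, and barriers are counted from the minimum at the reactant end of the path; unless something else is named they are given in electronic energy, in the gas phase, at B3LYP-D3(BJ)/def2-SVP.

I look at the reactant end of the stretch and ask where C9 stands between its two carbons. There, 2% into the stretch of the path in which the bonds change, the electronic energy at B3LYP-D3(BJ)/def2-SVP in the gas phase stands at 43.6 kcal/mol above the minimum at the reactant end of the path; C8-C7 is 2.47 Å long (bond order 0.02), C9-C2 is 2.01 Å long (0.23), C8-C9 is 1.47 Å long (0.98).

Next I ask where the top is. In the calculation the transition state lies at 46% of the stretch of the path in which the bonds change. The climb to it comes out as a barrier of 69.5 kcal/mol in electronic energy above the minimum at the reactant end of the path at B3LYP-D3(BJ)/def2-SVP in the gas phase. A single-point energy on the same geometry gives a barrier of 71.6 kcal/mol in electronic energy above the minimum at the reactant end of the path at ωB97M-V/def2-TZVP//B3LYP-D3(BJ)/def2-SVP in the gas phase. On the height, the blind forecast of 66.0 kcal/mol for the barrier in electronic energy above the minimum at the reactant end of the path at B3LYP-D3(BJ)/def2-SVP in the gas phase lies 3.5 kcal/mol under the calculated value. As for the place of the top, the blind forecast that the transition state would be late does not hold: judged by how far the bond changes have come, the transition state is central.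

Now the sequence of the bonds. I take the two new bonds: along the path C9-C2 changes before C8-C7. I take the pair that carries the migration: along the path C8-C9 lags behind C9-C2. That leaves the breaking bond against the ring closure, and here the blind forecast that C8-C9 would change before C8-C7 along the path stays open: the calculation does not settle it.

How many stages does the path have? The forecast that the path would run in two stages does not hold: the path has a single stage.

I finish at the product end and look at the ring bond and at the distance between C8 and the departed carboxyl carbon. The computed path shows that 99% into the stretch of the path in which the bonds change, the electronic energy at B3LYP-D3(BJ)/def2-SVP in the gas phase stands at 34.8 kcal/mol above the minimum at the reactant end of the path; C8-C7 is 1.66 Å long (bond order 0.85), C9-C2 is 1.47 Å long (1.00), C8-C9 is 2.35 Å long (0.06).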